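The trifluoromethyl member: `C/[C:1](C1OCCO1)=[S+:6]\[O-:4].FC(F)(F)[CH:2]=[CH2:3]>>C[C@:1]1(C2OCCO2)[S:6][O:4][CH2:3][C@@H:2]1C(F)(F)F`. The methyl member: `C/[C:1](C1OCCO1)=[S+:6]\[O-:4].C[CH:2]=[CH2:3]>>C[C@@:1]1(C2OCCO2)[S:6][O:4][CH2:3][C@H:2]1C`.

One class holds both reactions shown: taken from left to right as drawn, either one is a 1,3-dipolar cycloaddition of a sulfine (a thiocarbonyl oxide) to an alkene.

The left-hand side of both reactions holds the same sulfine. Its C1 carries a methyl group and a dioxolane ring, attached through the ring carbon between the two ring oxygens, and a double bond joins C1 to S6. S6 bears O4 and a formal positive charge; O4 bears a formal negative charge. Beside the sulfine stands an alkene in each reaction, with a double bond between C2 and C3: C3 is a methylene end, and C2 carries one hydrogen and one other group. The right-hand side of each reaction is a single molecule with a saturated five-membered ring that runs C1, C2, C3, O4, S6 and back to C1, and it has no formal charges. Two bonds are new on this side: C1-C2 and O4-C3. C1-S6 drops to a single bond, and C2-C3 drops to a single bond. C1 and C2 are stereocentres there. The two members differ in the group on C2: a trifluoromethyl group in the trifluoromethyl member, a methyl group in the methyl member. On the left-hand side this group stands directly on C2, an alkene carbon and an atom whose bonds change, and C3 is its neighbour's neighbour. On the right-hand side it stands on the same atom, now a ring carbon bonded to C1 and C3, and O4 and S6 lie further off.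

The four reaction energies are electronic energies, computed for the gas phase; a difference of 1.0 kcal/mol or less is too close to call; above that, the lower reaction energy is the more negative or less positive one; reactants and products keep the structures optimised at B3LYP-D3(BJ)/def2-SVP, at whichever level their energy is computed; for both members the reaction energy is taken between the separate, relaxed molecules of the two sides, right-hand side less left-hand side.

The reaction energies at B3LYP/def2-SVP are -36.4 kcal/mol (the trifluoromethyl member) and -33.8 kcal/mol (the methyl member): the trifluoromethyl member is lower in reaction energy by 2.6 kcal/mol.

At B3LYP-D3(BJ)/def2-SVP the trifluoromethyl member shows a reaction energy of -45.4 kcal/mol, the methyl member one of -42.4 kcal/mol; the trifluoromethyl member's reaction energy is the lower of the two, by 3.0 kcal/mol.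

On paper, the methyl member's reaction forwards and the trifluoromethyl member's backwards add up to an exchange, whose energy is the methyl member's reaction energy less the trifluoromethyl member's.

The trifluoromethyl member's reaction energy shifts by -9.0 kcal/mol between B3LYP/def2-SVP and B3LYP-D3(BJ)/def2-SVP; the methyl member's shifts by -8.6 kcal/mol: the difference goes from +2.6 kcal/mol to +3.0 kcal/mol, a change of 0.4 kcal/mol.

The count for this class covers 480 pairs built from 376 reactions: this change of level shifts a reaction energy by 9.4 kcal/mol and the difference within a pair by 0.5 kcal/mol, median sizes; in eight pairs out of ten the difference changes by at most 1.2 kcal/mol; of 372 pairs with a lower member at B3LYP/def2-SVP, that member is still the lower at B3LYP-D3(BJ)/def2-SVP in 347, the other one in none, and the call is too close in 25; this pair is part of that count.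

On a further pair from this class, take the difference at B3LYP-D3(BJ)/def2-SVP to be its value at B3LYP/def2-SVP: within 1.2 kcal/mol of that value eight times out of ten; of the 372 ranked pairs the ranking survives in 347; single reaction energies are shifted at least twice as much, 9.4 kcal/mol against 0.5 kcal/mol in the median; the 1.2 kcal/mol reflects how the differences scatter, not how accurate either level is.

This pair's own difference changes by 0.4 kcal/mol between the two settings, within the rule's 1.2 kcal/mol; at B3LYP/def2-SVP as at B3LYP-D3(BJ)/def2-SVP, the lower reaction energy belongs to the trifluoromethyl member.

How often such an estimate holds was counted on some computed cases of the class; for further cases it may hold less often.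

A basis as small as def2-SVP describes oxidised sulfur poorly. With the geometries unchanged, a better level, ωB97M-V/def2-TZVP, gives reaction energies of -35.9 kcal/mol for the trifluoromethyl member and -34.5 kcal/mol for the methyl member.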